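`N#C[C@H]1C[CH2:5][O:6]1`

Look at the two hydrogens on C5, H5a and H5b, and at the ring oxygen O6 bonded to C5, in this step: `N#C[C@H]1C[CH2:5][O:6]1>>[H][H].N#C[C@H]1C[C-:5]=[O+:6]1`. The steps of its class are taken from two public data sets and computed anew: those in which the same pattern of bonds between the same elements forms, breaks and changes in order.

What is the reactant? It is `N#C[C@H]1C[CH2:5][O:6]1`, a neutral four-membered ring of three carbons and one oxygen. O6 has two ring neighbours: C5 on one side and, on the other, a ring carbon that carries the cyano group and one hydrogen. That carbon is a stereocentre. The fourth ring atom is a methylene carbon, joined to C5 and to the stereocentre. C5 therefore has four single bonds: to H5a, to H5b, to O6 and to that methylene carbon. O6 has two single bonds and bears no hydrogen. Neither reacting atom carries a formal charge as drawn.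

What has to happen? Both hydrogens leave C5 and join each other. The C5-H5a bond breaks, the C5-H5b bond breaks, and the new H5a-H5b bond forms, giving a hydrogen molecule, `[H][H]`. The C5-O6 bond rises to a double bond. Which other bonds change? None does: the cyano group, the stereocentre and the methylene carbon keep the bonds they have as drawn.

The second product is `N#C[C@H]1C[C-:5]=[O+:6]1`, and its four-membered ring is still there. What is new in it? C5 bears no hydrogen and a formal negative charge, and O6 bears a formal positive charge.

At the saddle point C5, H5a and H5b form a ring of three atoms, and the C5-O6 bond lies outside it.

Counted from the minimum at the reactant end of the path: electronic energies, gas phase, geometries from B3LYP-D3(BJ)/def2-SVP throughout. The barrier of this step: 91.1 kcal/mol at B3LYP/def2-SVP; 90.3 kcal/mol at B3LYP-D3(BJ)/def2-SVP; the move, -0.8 kcal/mol. Among the 75 steps of its class computed alike the median move is -0.7 kcal/mol; between -0.9 kcal/mol and -0.5 kcal/mol lie eight of ten: this step lies inside that span. The barrier at B3LYP/def2-SVP with the class's median added came within 0.2 kcal/mol of the barrier at B3LYP-D3(BJ)/def2-SVP in eight of ten or more of these steps: allow for as much on a next step of the class. For this step the sum is 90.4 kcal/mol and the barrier at B3LYP-D3(BJ)/def2-SVP 90.3 kcal/mol: 0.1 kcal/mol apart, within the allowance; with nothing added the two barriers lie 0.8 kcal/mol apart; this step is one of the 75 steps counted.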